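Bonds to account for in `Fc1ccc([N:3]=[N+:6]=[N-:9])cc1.C[C:1]#[C:8]c1ccco1>>C[c:1]1[n:9][n:6][n:3](-c2ccc(F)cc2)[c:8]1-c1ccco1`: N3-C8 and N9-C1 are the two that form, and nothing breaks as drawn. Note to self, get the labels straight. N3 is the azide nitrogen that carries the fluorinated benzene ring, N9 is the terminal azide nitrogen, C8 carries the furan ring and C1 carries the methyl group. The ring of the product has five atoms, C1, N9, N6, N3 and C8, with N3 and C8 as neighbours, so the two ring substituents land on adjacent atoms.

As drawn, from left to right, this step is a 1,3-dipolar cycloaddition of an azide to an alkyne.

The saddle point and the minima on both sides were optimised at B3LYP-D3(BJ)/def2-SVP, and every other level in these notes is a single point on those geometries. Open questions: how high is the barrier at that level, how much energy separates the two sides, and what do the same structures give at other levels? I write each number down with its level, every time.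

Energies are given in electronic energy at B3LYP-D3(BJ)/def2-SVP in the gas phase and a barrier is counted from the separated molecules, unless something else is named. The geometry's own level puts the step at a barrier of 13.8 kcal/mol above the separated molecules, in electronic energy at B3LYP-D3(BJ)/def2-SVP in the gas phase. Across the step comes a reaction energy that comes to -68.6 kcal/mol between the separate, relaxed molecules of the two sides, in electronic energy at B3LYP-D3(BJ)/def2-SVP in the gas phase.

Basis set next. What does the same saddle point come to with another basis set? Single-point energies give a barrier of 17.2 kcal/mol above the separated molecules, in electronic energy at B3LYP-D3(BJ)/def2-TZVP//B3LYP-D3(BJ)/def2-SVP in the gas phase. The two sides stand at a reaction energy that comes to -61.1 kcal/mol between the separate, relaxed molecules of the two sides, in electronic energy at B3LYP-D3(BJ)/def2-TZVP//B3LYP-D3(BJ)/def2-SVP in the gas phase. With B3LYP-D3(BJ)/def2-SVP as the reference, B3LYP-D3(BJ)/def2-TZVP//B3LYP-D3(BJ)/def2-SVP gives a barrier, counted from the separated molecules, that is 3.4 kcal/mol higher, in electronic energy in the gas phase.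

Now a level that differs on two counts, the dispersion term and the basis set. How high is the barrier on these structures? Here the saddle point stands at a barrier of 20.7 kcal/mol above the separated molecules, in electronic energy at B3LYP/6-31G(d)//B3LYP-D3(BJ)/def2-SVP in the gas phase. Between the two sides lies a reaction energy that comes to -61.4 kcal/mol between the separate, relaxed molecules of the two sides, in electronic energy at B3LYP/6-31G(d)//B3LYP-D3(BJ)/def2-SVP in the gas phase. With B3LYP-D3(BJ)/def2-SVP as the reference, B3LYP/6-31G(d)//B3LYP-D3(BJ)/def2-SVP gives a barrier, counted from the separated molecules, that is 6.9 kcal/mol higher, in electronic energy in the gas phase.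

Last comes another functional, with another basis set beside it. What does this pair make of the same saddle point and the same minima? On these structures the step comes to a barrier of 19.9 kcal/mol above the separated molecules, in electronic energy at M06-2X/6-311+G(d,p)//B3LYP-D3(BJ)/def2-SVP in the gas phase. For the whole step there is a reaction energy that comes to -69.0 kcal/mol between the separate, relaxed molecules of the two sides, in electronic energy at M06-2X/6-311+G(d,p)//B3LYP-D3(BJ)/def2-SVP in the gas phase. With B3LYP-D3(BJ)/def2-SVP as the reference, M06-2X/6-311+G(d,p)//B3LYP-D3(BJ)/def2-SVP gives a barrier, counted from the separated molecules, that is 6.1 kcal/mol higher, in electronic energy in the gas phase.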